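`[H]/[O+:9]=[C-:2]\[CH:3](C(N)=O)[C:4](=C)N`

Two bonds have to be dealt with before anything else can be said: C2-C4 forms and C4-C3 breaks. The whole change is written as `[H]/[O+:9]=[C-:2]\[CH:3](C(N)=O)[C:4](=C)N>>C=[C:4](N)/[C:2]([OH:9])=[CH:3]/C(N)=O`.

What do the drawn structures show? In the reactant `[H]/[O+:9]=[C-:2]\[CH:3](C(N)=O)[C:4](=C)N`, C3 carries three carbon groups: the carbon C2 with its hydroxyl oxygen O9, the amide group, and C4, which bears an amino group and a terminal methylene. In the product `C=[C:4](N)/[C:2]([OH:9])=[CH:3]/C(N)=O`, C4 with these same two groups is attached to C2, and C3 keeps only the amide group and a hydrogen. So the group on C4 moves from one carbon to its neighbour. C2-C3 rises to a double bond and C2-O9 drops to a single bond, as drawn. While C4 is passed across, C2, C3 and C4 make up a three-membered ring, and O9 stands outside it.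

That leaves questions which the drawings cannot answer. Does the shift run through an intermediate or over a single saddle? Where on the path does the transition state lie? How far has each of the two bonds to C4 come there? How high is the barrier?

To speak of bonds in the making, a measure is needed: the charges are IAO charges and the bond orders are of Wiberg's kind, in the IAO basis. To speak of heights, a convention is needed as well: energies are given in electronic energy at B3LYP-D3(BJ)/def2-SVP in the gas phase, unless something else is named, and a barrier is counted from the minimum at the reactant end of the path.

On the number of stages, the calculation finds that the path runs in one stage. On the place of the saddle, the transition state comes at 50% of the stretch of the path in which the bonds change, and judged by how far the bond changes have come, the transition state is central.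

The thing to look at in the molecule there is C4 and its two partners, C2 and C3. How long are its two bonds, and what is left of the old one? In the computed path, 50% into the stretch of the path in which the bonds change, the electronic energy at B3LYP-D3(BJ)/def2-SVP in the gas phase stands at 33.6 kcal/mol above the minimum at the reactant end of the path; C2-C4 is 1.75 Å long (bond order 0.58), C4-C3 is 1.76 Å long (0.59). Is either bond further on? By the bond orders, at the transition state, C2-C4 is further along than C4-C3. The midpoints of the two changes can be placed too: C2-C4 is half changed at 46% of the stretch of the path in which the bonds change, and C4-C3 is half changed at 57% of that stretch.

The height of the saddle comes out as a 33.6 kcal/mol barrier in electronic energy above the minimum at the reactant end of the path at B3LYP-D3(BJ)/def2-SVP in the gas phase. Does the figure depend on one functional alone? A second treatment on the same geometries yields a 34.9 kcal/mol barrier in electronic energy above the minimum at the reactant end of the path at ωB97M-V/def2-TZVP//B3LYP-D3(BJ)/def2-SVP in the gas phase.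

What remains to be checked is the far end of the stretch. Is C4 settled on C2 there, what remains between C4 and C3, and where does the energy stand? Close to the end of the bond changes, 98% into the stretch of the path in which the bonds change, the electronic energy at B3LYP-D3(BJ)/def2-SVP in the gas phase stands at 2.1 kcal/mol above the minimum at the reactant end of the path; C2-C4 is 1.54 Å long (bond order 0.96), C4-C3 is 2.20 Å long (0.05).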